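Question: for the step `O=[S:4]1(=O)[CH2:1][CH:5]=[CH:3][CH:2]=[C:8](c2cccnc2)[CH2:7]1>>O=[S:4]=O.c1cncc([C:8](/[CH:2]=[CH:3]\[CH:5]=[CH2:1])=[CH2:7])c1`, what do the bonds look like at the transition state, and how high is the barrier?

The forecaster thought that C1-S4 and C7-S4 would lengthen together in one motion. It mistakenly pictured the electron pair of each bond passing into the new double bonds of a chain running from C7 to C1; the chain gains only one pair, and the other leaves as the lone pair on sulfur. The forecaster reasoned that the two methylene ends could move in opposite senses, and that such a motion should be comfortable for a ring of this size. It expected sulfur dioxide to leave this ring with ease. The pyridine ring stands on C8, next to C7. The forecaster mistakenly reasoned that character developing at C7 should spread through C8 into that ring (C8 is the middle carbon of an allyl unit, so a charge or radical at C7 spreads to C2 and C5 instead), and inferred from this that C7-S4 should be the longer of the two breaking bonds. It assumed that C1-S4 should stretch less with C5 as its neighbour in the diene. The forecaster concluded that both bonds should be stretched yet unsevered at a central transition state.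

As drawn, from left to right, this step is a cheletropic loss of sulfur dioxide from a 2,7-dihydrothiepine 1,1-dioxide to a hexa-1,3,5-triene whose middle double bond is cis along the chain.

The ring as drawn has seven atoms. S4 carries both oxygens and is bonded to the methylene carbons C1 and C7. Read off the two sides of the drawing, C1-S4 and C7-S4 break in the same step. C1-C5, C3-C2 and C8-C7 rise to double bonds, while C5-C3 and C2-C8 drop to single bonds.

Geometry comes first. The optimised reactant has a C1-S4 distance of 1.85 Å at the reactant end of the path and a C7-S4 distance of 1.84 Å. At the saddle point the computed structure has a C1-S4 distance of 2.57 Å at the transition state. The forecast of 2.35 Å for C1-S4 came out 0.22 Å too short. For the partner bond, the same structure has a C7-S4 distance of 2.20 Å. The forecast of 2.50 Å for C7-S4 came out 0.30 Å too long.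

How far have the bonds come? By bond order is meant the Wiberg bond order in the IAO basis, by charge the IAO charge. The two bonds to sulfur show a C1-S4 bond order of 0.17 at the transition state and a C7-S4 bond order of 0.38. Along the carbon chain the saddle point has a C1-C5 bond order of 1.62, a C3-C2 bond order of 1.55 and a C8-C7 bond order of 1.38. The remaining two chain bonds stand at a C5-C3 bond order of 1.27 and a C2-C8 bond order of 1.29. On the sulfur atom there is a charge of 1.91 e on S4 at the reactant end of the path, set beside a charge of 1.46 e on S4 at the transition state. C1-S4 has made 77% of its change in bond order, and C7-S4 has made 53% of its change in bond order. The two breaking bonds have made 65% of their change in bond order on average. The blind forecast that the transition state would be central does not hold: the saddle point is late.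

There remains the height of the barrier. The level is B3LYP-D3(BJ)/def2-SVP in the gas phase and the energies are given in free energy (low modes after Grimme, 1 atm), unless something else is named; a barrier is counted from the reactant at its lowest located minimum. One figure from the calculation is a 28.4 kcal/mol barrier in free energy (low modes after Grimme, 1 atm) above the reactant at its lowest located minimum at M06-2X/6-311+G(d,p)//B3LYP-D3(BJ)/def2-SVP in the gas phase. Next comes a 28.2 kcal/mol barrier in free energy (low modes after Grimme, 1 atm) above the reactant at its lowest located minimum at ωB97X-D/def2-SVP//B3LYP-D3(BJ)/def2-SVP in the gas phase. Beside these stands an 18.5 kcal/mol barrier in free energy (low modes after Grimme, 1 atm) above the reactant at its lowest located minimum at B3LYP/6-31G(d)//B3LYP-D3(BJ)/def2-SVP in the gas phase. Finally, the calculation gives a 17.6 kcal/mol barrier in free energy (low modes after Grimme, 1 atm) above the reactant at its lowest located minimum at B3LYP-D3(BJ)/def2-SVP in the gas phase. The blind forecast of 23.0 kcal/mol for the barrier in free energy (low modes after Grimme, 1 atm) above the reactant at its lowest located minimum at B3LYP-D3(BJ)/def2-SVP in the gas phase came out 5.4 kcal/mol too high.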